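Start with the two drawn molecules: partner A is `[CH-:2]=[N+:8]=[C:7](C)N`, which bears C2, C7 and N8, and partner B is `C[CH2:4]O`, which bears C4 and H4. In `C[CH2:4]O` the carbon C4 carries a methyl group, a hydroxyl group and the hydrogen H4 that will move. In `C[C:7](N)=[N+:8]=[CH-:2]` the nitrogen N8 stands between two carbons and is drawn with a double bond to each. C2 is the terminal carbon, it carries one hydrogen and the formal negative charge. C7 carries a methyl group and an amino group, and N8 has the formal positive charge.

Now compare with the product `C[CH:7](N)/[N:8]=[CH:2]\[CH:4](C)O`. H4 has moved to C7, and C4 is joined to C2. So C4-H4 breaks, C7-H4 forms and C4-C2 forms, all in the same step. C7-N8, drawn double at the start, drops to a single bond. In effect the two ends of the three-atom unit of partner A take up the two pieces of one carbon-hydrogen bond of partner B.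

What does the arrangement look like at the top of the hill? The optimised saddle point has lengths of 2.61 Å for C4-C2 and 1.24 Å for C7-H4 and 1.53 Å for C4-H4 at the transition state. For scale, the path starts with C4-H4 measuring 1.11 Å at the reactant end of the path and ends with C4-C2 measuring 1.53 Å at the product end of the path.

How far has each bond come? A word on terms: by bond order is meant the Wiberg bond order in the IAO basis, by charge the IAO charge, at B3LYP-D3(BJ)/def2-SVP. The hydrogen is held from both sides, with C7-H4 with a bond order of 0.59 at the transition state and C4-H4 with a bond order of 0.34. The carbon-carbon contact is another matter: C7-H4 is further along than C4-C2 at the transition state, and C4-C2 has made 31% of its change in bond order at the transition state. As for where this point lies between the two ends, the saddle point is central.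

Which partner gives electrons while the hydrogen is in transit? By the computed charges, partner B has given up 0.16 e of charge at the transition state.

What does it cost to bring both molecules into this shape? Here energies are needed, and unless something else is named, an energy here is an electronic energy at ωB97M-V/def2-TZVP on geometries from B3LYP-D3(BJ)/def2-SVP in the gas phase, and a barrier is counted from the complex of the two partners. Splitting the barrier into its parts, the 37.5 kcal/mol of electronic energy to distort partner A, the 37.2 kcal/mol of electronic energy to distort partner B and the electronic interaction energy of -39.1 kcal/mol between them add up to the barrier of 35.6 kcal/mol in electronic energy above the separated molecules at B3LYP-D3(BJ)/def2-SVP in the gas phase.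

How high is the climb itself? The step comes out with a 50.6 kcal/mol barrier in electronic energy above the complex of the two partners at ωB97M-V/def2-TZVP//B3LYP-D3(BJ)/def2-SVP in the gas phase. And where does it end? On the product side the calculation gives a reaction energy of -41.1 kcal/mol in electronic energy between the minima at the two ends of the path at ωB97M-V/def2-TZVP//B3LYP-D3(BJ)/def2-SVP in the gas phase.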